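Notes to self on a nitrile oxide addition, forecast against calculation. The forecaster saw only the drawn structures, the list of bonds that change, the level and the medium. It saw no energy, no length and no bond order. The full step is `Cl[C:7]#[N+:6][O-:3].O=C1CCC[CH:4]=[C:1]1Cl>>O=C1CCC[C@@H:4]2[O:3][N:6]=[C:7](Cl)[C@:1]12Cl`. To fix the names, partner A is `[O-:3][N+:6]#[C:7]Cl`, which bears O3, N6 and C7, and partner B is `O=C1CCC[CH:4]=[C:1]1Cl`, which bears C1 and C4.

What the drawing alone tells: partner A is a chain of three reacting atoms, with a chlorine on C7, a formal positive charge on N6 and a formal negative charge on O3. Partner B is a six-membered ring with a ketone; C1 sits next to the carbonyl carbon and carries a chlorine, and C4 is its neighbour across the double bond. C7-C1 forms and O3-C4 forms, so a new five-membered ring is fused onto the old ring. In the product C1 has four non-hydrogen neighbours.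

Now the reasoning toward the guesses. The forecaster pictured a single event in which both new bonds are made. The forecaster reasoned that the chlorine on the dipole carbon would pull its frontier orbitals down and leave C7 as an electrophilic end, with O3 expected to act as the nucleophilic end. In the forecaster's view C4 should be the electrophilic site of the enone, and C1 was thought to be the richer carbon. The forecaster argued that both partners would be short of electrons, so that the orbital gap should not be small. It also expected the chlorine and the carbonyl group around C1 to make the approach harder. Both points should push the barrier up relative to a plain addition of this kind, the forecaster concluded. For the geometry, the forecaster expected two forming distances close to each other, with the carbon-carbon contact expected to be the tighter of the two. The forecaster reasoned that turning two pi bonds into two sigma bonds should release much energy, so that the saddle point should come well before the product geometry.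

Then the computed side, geometry to begin with. The optimised saddle point has the reacting atoms in a ring of five, with a single imaginary frequency of 404i cm-1. It shows C7-C1 at 2.28 Å at the transition state. On that distance, the forecast of 2.22 Å for C7-C1 came out 0.06 Å too short, which counts as a hit. The other contact is O3-C4 at 2.24 Å. The forecast of 2.32 Å for O3-C4 came out 0.08 Å too long, which counts as a hit. For reference, the finished ring has C7-C1 at 1.51 Å at the product end of the path and O3-C4 at 1.46 Å.

Conventions before the next numbers: charges are IAO charges and bond orders are Wiberg bond orders in the IAO basis, at B3LYP-D3(BJ)/def2-SVP. In those terms, the bond order of C7-C1 at the transition state, 0.24, and that of O3-C4, 0.24, are about the same. As a share of the whole change, the two forming bonds have made 26% of their change in bond order on average at the transition state. Where the saddle point lies on the path: the blind forecast that the transition state would be early holds: the saddle point is early.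

The frontier orbitals are worth noting too: the gap from the HOMO of partner A to the LUMO of partner B at B3LYP-D3(BJ)/def2-SVP, 5.4 eV, is smaller than the gap from the HOMO of partner B to the LUMO of partner A at B3LYP-D3(BJ)/def2-SVP, 6.6 eV.

Energies come at the end, and for them the level is ωB97M-V/def2-TZVP//B3LYP-D3(BJ)/def2-SVP in the gas phase and the energies are given in electronic energy, unless something else is named; a barrier is counted from the separated molecules. The overall step has a reaction energy in electronic energy between the separate, relaxed molecules of the two sides at ωB97M-V/def2-TZVP//B3LYP-D3(BJ)/def2-SVP in the gas phase that comes to -54.0 kcal/mol. The climb comes out as a barrier of 7.8 kcal/mol in electronic energy above the separated molecules at ωB97M-V/def2-TZVP//B3LYP-D3(BJ)/def2-SVP in the gas phase. Set against that number, the blind forecast of 13.0 kcal/mol for the barrier in electronic energy above the separated molecules at ωB97M-V/def2-TZVP//B3LYP-D3(BJ)/def2-SVP in the gas phase came out 5.2 kcal/mol too high.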